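Put yourself in the forecaster's seat, with nothing but two drawings. The forecaster pictured the dimethylamino nitrogen sliding from one carbon to its neighbour while a small ring closes beside it. Let us first read the drawings ourselves.

The reactant is `[H]/[N:3]=[C:2](/C)[C:9](=O)[N:1](C)C` and the product is `C[C:2]1([N:1](C)C)[NH:3][C:9]1=O`. What has to change? N1-C9 breaks. N1-C2 forms. C9-N3 forms, and that closes a ring of three atoms: C2, N3 and C9. The reacting atoms N1, C2, N3 and C9 make up a ring of four atoms at the transition state.

How did the forecaster go on from its first thought? The forecaster reasoned that the product, a three-membered ring holding a carbonyl group, would lie high above the open reactant. It reasoned that the amide conjugation of the reactant would be given up in the product. The forecaster concluded that the step should be strongly uphill, and that the transition state should therefore look like the product and be late. For the barrier, the forecaster thought of three costs: the lost amide conjugation, the tension of the small ring, and the price of holding N1 in a bridge between two carbons. For the geometry, the forecaster expected the bridging nitrogen to sit somewhat closer to C2 than to C9, and it reasoned that this would suit a late transition state.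

Now to the calculation, geometry before energy. The saddle point shows lengths of 1.65 Å for N1-C2 and 1.92 Å for C9-N3 and 1.80 Å for N1-C9 at the transition state. You will want to know how far each bond has come, and for that you need a convention: the charges are IAO charges and the bond orders are of Wiberg's kind, in the IAO basis, at B3LYP-D3(BJ)/def2-SVP on the data set's geometries. On the bond to the destination carbon: N1-C2 stands at 67% of its change in bond order at the transition state. On the bond to the carbon that N1 gives up: N1-C9 stands at 63% of its change in bond order. And the ring closure? Here C9-N3 stands at 33% of its change in bond order. Set against the migration, N1-C2 is further along than C9-N3 at the transition state, and at the transition state, N1-C9 is further along than C9-N3. The former imine bond is there too, since the calculation gives a bond order of 1.18 for C2-N3 at the transition state. Over the whole event, the three forming and breaking bonds have made 54% of their change in bond order on average, and the calculation gives a synchronicity of 0.80 at the transition state.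

How high does all this lie? A word on the energies comes before any value: what follows is electronic energy at B3LYP-D3/TZVP in the gas phase wherever nothing else is named, with each barrier counted from the reactant as the data set optimised it on its own. The energies are the RGD1 data set's own, at B3LYP-D3/TZVP; the set assigned the saddle point to this reaction with a trained classifier and reports no path followed from it at a DFT level; bond orders and charges are ours, at B3LYP-D3(BJ)/def2-SVP on the data set's geometries. The calculation gives an 83.9 kcal/mol barrier in electronic energy at B3LYP-D3/TZVP in the gas phase (above the reactant as the data set optimised it on its own). Between the two sides it gives a reaction energy of 37.8 kcal/mol in electronic energy at B3LYP-D3/TZVP in the gas phase (between the molecules of the two sides, each as the data set optimised it on its own). For the way back, from the ring to the open chain, it gives a reverse barrier of 46.0 kcal/mol in electronic energy at B3LYP-D3/TZVP in the gas phase (above the product as the data set optimised it on its own).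

That leaves the verdicts, item by item. On the height of the climb: the blind forecast of 48.0 kcal/mol for the barrier in electronic energy at B3LYP-D3/TZVP in the gas phase (above the reactant as the data set optimised it on its own) came out 35.9 kcal/mol too low. On where the transition state stands between the two sides: the blind forecast that the transition state would be late does not hold: this is a central transition state. On the distance from the migrating nitrogen to its new carbon: the blind forecast of 1.85 Å for N1-C2 at the transition state came out 0.20 Å too long. On the distance to the carbonyl carbon: the forecast of 1.95 Å for N1-C9 came out 0.15 Å too long, which counts as a hit.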